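`C[C:3](=O)[O:4]/[CH:1]=[C:6](/C1OCCO1)[C:5](C)=[O:7]>>C[C:3](=O)[O:7]/[C:5](C)=[C:6](/C1OCCO1)[CH:1]=[O:4]`

`CC(C)C/[C:6](=[CH:1]/[O:4][C:3](C)=O)[C:5](C)=[O:7]>>CC(C)C/[C:6]([CH:1]=[O:4])=[C:5](\C)[O:7][C:3](C)=O`

As drawn, from left to right, either reaction is a 1,5-shift of an acyl group between the two oxygens of an enol ester of a 1,3-dicarbonyl compound.

One position separates the two reactants: C6 bears a 1,3-dioxolan-2-yl group in the 1,3-dioxolan-2-yl member and an isobutyl group in the isobutyl member. The ring of the 1,3-dioxolan-2-yl group is saturated and five-membered, holds two oxygen atoms, and is joined through the carbon between them. The isobutyl group is joined through its methylene carbon. The rest of the drawing is common to both reactants. Each is an enol ester: the acetyl carbon C3 is bonded to O4, O4 to the vinylic carbon C1, and C1 by a double bond to C6. C6 is also bonded to C5, the carbonyl carbon of a methyl ketone whose oxygen is O7. In both reactions O7-C3 forms and O4-C3 breaks. C1-O4 rises to a double bond, O7-C5 drops to a single bond, C5-C6 rises to a double bond, and C6-C1 drops to a single bond. The varied group sits at neither end of a bond that forms or breaks: C6 is the middle atom of the chain from O4 through C1 and C6 and C5 to O7, next to C1 and C5. Each product is an enol ester in which O7 carries the acetyl group, C5 carries its methyl group and C1 with O4 is an aldehyde group, and the group on C6 is unchanged.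

The kind of energy and the medium stay the same throughout: electronic energy, in the gas phase; for either member a barrier is the height above the reactant at its lowest located minimum; both levels use one set of geometries, optimised at B3LYP-D3(BJ)/def2-SVP; gaps of 1.0 kcal/mol or less are left uncalled.

The barriers at B3LYP-D3(BJ)/def2-SVP are 13.0 kcal/mol for the 1,3-dioxolan-2-yl member and 16.6 kcal/mol for the isobutyl member; the gap is 3.6 kcal/mol, and the lower barrier is the 1,3-dioxolan-2-yl member's.

The 1,3-dioxolan-2-yl member comes to a barrier of 15.3 kcal/mol at ωB97M-V/def2-TZVP, the isobutyl member to one of 18.6 kcal/mol, a gap of 3.3 kcal/mol with the 1,3-dioxolan-2-yl member as the lower.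

From B3LYP-D3(BJ)/def2-SVP to ωB97M-V/def2-TZVP the 1,3-dioxolan-2-yl member's barrier moves by +2.3 kcal/mol and the isobutyl member's by +2.0 kcal/mol; the isobutyl member's barrier less the 1,3-dioxolan-2-yl member's makes a gap of +3.6 kcal/mol before the change and of +3.3 kcal/mol after, a move of 0.3 kcal/mol.

Among 311 counted pairs that 235 reactions of the class form, the median size of a barrier's move is 1.9 kcal/mol, that of a gap's move 0.4 kcal/mol; 0.8 kcal/mol or less is the move of eight gaps in ten; counted over the 175 pairs whose gap is called at B3LYP-D3(BJ)/def2-SVP: the same order at ωB97M-V/def2-TZVP in 146, the other order in none, too close to call in 29; this pair is one of those counted.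

If a further pair of this class is in question, the gap at B3LYP-D3(BJ)/def2-SVP stands for the gap at ωB97M-V/def2-TZVP, give or take 0.8 kcal/mol in eight cases of ten; against a gap's 0.4 kcal/mol, a barrier's own median move is 1.9 kcal/mol: twice as much or more; the 0.8 kcal/mol comes from the spread of the gaps' moves and says nothing of the error of either level.

With 0.3 kcal/mol, the move of this pair's gap lies within the allowance of 0.8 kcal/mol; and the order stands: the lower barrier is the 1,3-dioxolan-2-yl member's at B3LYP-D3(BJ)/def2-SVP and at ωB97M-V/def2-TZVP.

How often such an estimate holds was counted on some computed cases of the class; for further cases it may hold less often.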